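What happens to this cycloaddition with the alkyne when the methyl group on the diazo carbon is swapped for an acetyl group?

Start with the drawing, because everything that can be said first comes from it: `C[CH:7]=[N+:4]=[N-:9].CC(C)C[C:5]#[CH:2]>>CC(C)C[C:5]1=[CH:2][N:9]=[N:4][C@H:7]1C`. In this reaction the diazo carbon C7 carries a methyl group and a hydrogen, and it is joined to N4, which is joined to the end nitrogen N9. The alkyne carries its isobutyl group on C5, while C2 holds only a hydrogen. The second diazo compound is `CC(=O)[CH:7]=[N+:4]=[N-:9]`, with the acetyl group on that same C7. The alkyne stays as it was. The change therefore sits directly on an atom that gains a bond. C7-C5 forms and N9-C2 forms, so a ring of five atoms closes. C7-N4 drops to a single bond, and the triple bond C5-C2 drops to a double bond.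

The forecaster reasoned that the diazo compound would act as the nucleophilic partner toward this unactivated alkyne. It thought that a methyl group would raise the filled orbital of the dipole and make C7 more nucleophilic. It argued that an acetyl group would pull electron density out of the dipole and weaken the interaction with the alkyne. The forecaster also thought that conjugation in the acetyl reactant would be partly sacrificed on the way to the transition state. It expected the methyl member to have the clearly lower barrier, and it guessed a figure for the gap.

Here the level is ωB97M-V/def2-TZVP//B3LYP-D3(BJ)/def2-SVP in the gas phase, energies are told in electronic energy and a barrier is measured from the separated molecules, save where something else is named. The barrier in electronic energy above the separated molecules at ωB97M-V/def2-TZVP//B3LYP-D3(BJ)/def2-SVP in the gas phase of the methyl member lies 2.7 kcal/mol below that of the acetyl member. The blind forecast that the methyl member would have the lower barrier holds: the barrier in electronic energy above the separated molecules at ωB97M-V/def2-TZVP//B3LYP-D3(BJ)/def2-SVP in the gas phase for the acetyl member, 18.7 kcal/mol, is higher than that for the methyl member, 16.0 kcal/mol. On the size of that gap, the blind forecast of 4.0 kcal/mol for the gap by which the methyl member would lie below the other, both barriers taken in electronic energy above the separated molecules at ωB97M-V/def2-TZVP//B3LYP-D3(BJ)/def2-SVP in the gas phase, came out 1.3 kcal/mol too large, which counts as a hit.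

Now to each transition state, one bond at a time. Bond orders are Wiberg bond orders in the IAO basis, at B3LYP-D3(BJ)/def2-SVP. The changed group stands on C7. The bond to ask about next is C7-C5, the one that C7 itself forms. The methyl member shows C7-C5 at 2.27 Å and N9-C2 at 2.31 Å at the transition state of the methyl member. The acetyl member shows C7-C5 at 2.28 Å and N9-C2 at 2.17 Å at the transition state of the acetyl member. The two members are about the same in the C7-C5 distance and the share of its change in bond order that C7-C5 has made, all at the transition state.

The other new bond closes the ring at the far end of the dipole. Here N9-C2 at the transition state of the methyl member, 2.31 Å, is longer than that bond at the transition state of the acetyl member, 2.17 Å. Its progress in bond order goes with that: the share of its change in bond order that N9-C2 has made at the transition state of the acetyl member, 29%, is larger than that at the transition state of the methyl member, 23%. Within the acetyl member, at the transition state of the acetyl member, C7-C5 and N9-C2 are about equally far along. For the position of the saddle point on the path, the transition state is early in both members.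

Now the far end of the step, the closed ring. The reaction energy in electronic energy between the separate, relaxed molecules of the two sides at ωB97M-V/def2-TZVP//B3LYP-D3(BJ)/def2-SVP in the gas phase for the acetyl member, -49.6 kcal/mol, is higher than that for the methyl member, -58.3 kcal/mol.

Does the N9-C2 distance at the transition state go along with the barrier here?

In this pair the lower barrier in electronic energy above the separated molecules at ωB97M-V/def2-TZVP//B3LYP-D3(BJ)/def2-SVP in the gas phase goes with the longer N9-C2 distance at the transition state.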